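`[N-:5]=[N+:6]=[O:2].C[Si](C)(C)[C:4]#[CH:7]`

The trimethylsilyl group sits on C4, one end of the triple bond of the alkyne, and C7, the other end, bears a single hydrogen. The second partner is a chain of three atoms with no hydrogen on it: N5 at one end with a formal negative charge, N6 in the middle with a formal positive charge, and O2 at the other end with no formal charge. Apart from the hydrogen on C7, the silyl group is the only substituent on any of the four atoms that end up in new bonds.

As drawn, the step is `[N-:5]=[N+:6]=[O:2].C[Si](C)(C)[C:4]#[CH:7]>>C[Si](C)(C)[c:4]1[n:5][n:6][o:2][cH:7]1`. The step drawn here, read from left to right, is a 1,3-dipolar cycloaddition of nitrous oxide to an alkyne.

Two bonds form: O2-C7 joins the oxygen end of the chain to the alkyne carbon that carries hydrogen, and N5-C4 joins the nitrogen end of the chain to the alkyne carbon that carries silicon. The drawn product holds a ring of five atoms. Going round it from C4, one meets N5, N6, O2 and C7, and then C4 again. The trimethylsilyl group is still on C4 there, and the hydrogen is still on C7.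

To talk about energies and bonds along the path, the level is B3LYP-D3(BJ)/def2-SVP in the gas phase, the energies are given in electronic energy and a barrier is counted from the complex of the two partners, unless something else is named. By bond order is meant the Wiberg bond order in the IAO basis, by charge the IAO charge. With these conventions in place, the step can be followed from the reactant end.

Where along the path does the transition state lie? The transition state lies at 36% of the stretch of the path in which the bonds change.

How high does the path go at that transition state? In the calculation, the climb comes out as a 25.9 kcal/mol barrier in electronic energy above the complex of the two partners at B3LYP-D3(BJ)/def2-SVP in the gas phase. Beside it stands a 29.8 kcal/mol barrier in electronic energy above the complex of the two partners at ωB97M-V/def2-TZVP//B3LYP-D3(BJ)/def2-SVP in the gas phase.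

On the measure of the bond orders, is this transition state early or late? Early or late is judged here by the bond orders: on average the two forming bonds have come 29% of their way at the transition state (early under 40%, late over 60%), which makes it early; the place on the way, in per cent of the stretch, is a second measure.

The path runs in one stage. The pairs to look at now are O2 with C7 and N5 with C4: the point at 36% of the stretch of the path in which the bonds change has an electronic energy at B3LYP-D3(BJ)/def2-SVP in the gas phase of 25.9 kcal/mol above the complex of the two partners, with 2.07 Å for O2-C7 (bond order 0.32), 2.06 Å for N5-C4 (0.39). Then the same two, O2-C7 and N5-C4, are the bonds to look at: the point at 75% of that stretch has an energy of -0.8 kcal/mol, with 1.67 Å for O2-C7 (bond order 0.83), 1.65 Å for N5-C4 (0.93).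

The path goes on beyond the point at 75% of that stretch: the energy there is still 33.9 kcal/mol above the minimum at the product end of the path. For the whole step the calculation gives a reaction energy of -34.7 kcal/mol in electronic energy between the minima at the two ends of the path at B3LYP-D3(BJ)/def2-SVP in the gas phase.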